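Student: How close can somebody get to this acyl shift from the drawings alone, and where does the calculation put each number?

Tutor: Let us begin with what the forecaster could see, and what not. It had the two drawn structures, the list of bonds that change, the level, the medium and the questions to be answered. It had no number from the calculation. The reactant is `CC12C[C:4](=O)[CH:3]1[N:5]=[CH:2]C2` and the product is `CC12C[C:4](=O)[CH:2](C1)[N:5]=[CH:3]2`. In the reactant the carbonyl carbon C4 is bonded to C3, and C3 also carries the nitrogen N5. N5 in turn is doubly bonded to C2. In the product C4 is attached to C2, and the double bond to nitrogen is drawn on the C3 side. Read bond by bond, C2-C4 forms and C4-C3 breaks. C3-N5 rises to a double bond, and C2-N5 drops to a single bond. The reacting atoms C2, C3, C4 and N5 make up a ring of four atoms at the transition state.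

Now the reasoning. The forecaster pictured the step as a shift of the acyl carbon from one end of a three-atom unit to the other. It reasoned that such a shift of a carbon across three atoms would not be an easy process. The forecaster thought that the nitrogen would help by spreading charge or spin over the three atoms, and it thought that the carbonyl group would steady the partly freed C4. It expected these two aids to bring the barrier below that of a pure hydrocarbon shift, but it expected the bicyclic frame to enforce a tight geometry and so keep the barrier up. The forecaster judged the two sides to be close in energy, and it reasoned that the same groups should be present on both. On those two grounds, near-equal ends and a bridging migration, it expected a central transition state. Both changing bonds to C4 should then be long and close to equal, with the forming one expected to be slightly the longer.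

Then the calculation, one thing after the other, geometry before energy. At the start, the bond that has to go shows a C4-C3 distance of 1.55 Å at the reactant end of the path. The optimised saddle point has a C4-C3 distance of 2.12 Å at the transition state. For this breaking bond, the forecast of 2.15 Å for C4-C3 was 0.03 Å too long, which counts as a hit. The new bond to C4 stands at a C2-C4 distance of 2.32 Å. The forecast of 2.20 Å for C2-C4 was 0.12 Å too short, which counts as a hit.

How far has each bond come at that point? A word on the scales: charges are IAO charges and bond orders are Wiberg bond orders in the IAO basis, at B3LYP-D3(BJ)/def2-SVP. On these scales C4-C3 has made 66% of its change in bond order at the transition state, and C2-C4 has made 27% of its change in bond order. Over the pair, on average the two forming and breaking bonds stand at 47% of their change in bond order. On the position of the saddle point along the path, the blind forecast that the transition state would be central holds: this is a central transition state.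

The two bonds to nitrogen can be read at the same point. The calculation finds a C3-N5 bond order of 1.34 at the transition state and a C2-N5 bond order of 1.38.

That leaves the height of the climb. The convention comes with it: energies are given in electronic energy at ωB97M-V/def2-TZVP//B3LYP-D3(BJ)/def2-SVP in the gas phase, unless something else is named, and a barrier is counted from the minimum at the reactant end of the path. Two other functionals were applied to the same geometries, and they come before the reference value. One yields a 53.5 kcal/mol barrier in electronic energy above the minimum at the reactant end of the path at B3LYP-D3(BJ)/def2-SVP in the gas phase. The other yields a 55.5 kcal/mol barrier in electronic energy above the minimum at the reactant end of the path at M06-2X/def2-TZVP//B3LYP-D3(BJ)/def2-SVP in the gas phase. The reference calculation arrives at a 56.9 kcal/mol barrier in electronic energy above the minimum at the reactant end of the path at ωB97M-V/def2-TZVP//B3LYP-D3(BJ)/def2-SVP in the gas phase. Against that number, the blind forecast of 36.0 kcal/mol for the barrier in electronic energy above the minimum at the reactant end of the path at ωB97M-V/def2-TZVP//B3LYP-D3(BJ)/def2-SVP in the gas phase was 20.9 kcal/mol too low.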